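Two bonds have to be made in `FC(F)(F)[C:7]([CH:4]=[CH2:5])=[O:9].C[C:1](c1c(F)c(F)c(F)c(F)c1F)=[CH2:3]>>C[C@:1]1(c2c(F)c(F)c(F)c(F)c2F)[O:9][C:7](C(F)(F)F)=[CH:4][CH2:5][CH2:3]1`: C5-C3 and O9-C1. The step drawn here, read from left to right, is a hetero-Diels-Alder reaction of a heterodiene with an alkene. The heterodiene `[CH2:5]=[CH:4][C:7](=[O:9])C(F)(F)F` bears the trifluoromethyl group on C7, which also carries the carbonyl oxygen O9 and the vinyl unit of C4 and C5. Its chain O9, C7, C4, C5 offers O9 and C5 as its two ends. The alkene `[CH2:3]=[C:1](C)c1c(F)c(F)c(F)c(F)c1F` bears a methyl group and a pentafluorophenyl ring on C1, and its methylene end is C3. C5-C3 forms between the two methylene carbons, and O9-C1 forms between the carbonyl oxygen and the substituted alkene carbon. The product `C[C@@:1]1(c2c(F)c(F)c(F)c(F)c2F)[CH2:3][CH2:5][CH:4]=[C:7](C(F)(F)F)[O:9]1` is a ring of six atoms: C1, O9, C7, C4, C5 and C3. In this ring C5-C4 drops to a single bond, C7-O9 drops to a single bond and C3-C1 drops to a single bond. C4-C7 rises to a double bond.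

The saddle point of this step was located at B3LYP-D3(BJ)/def2-SVP in the gas phase, and the minima on both sides were optimised there too. At the saddle point the reacting atoms form a ring of six atoms, and the arrangement is endo, with methyl as the reference group. Three other levels are single points on those geometries: M06-2X/6-31G(d), M06-2X/def2-TZVP and ωB97X-D/6-311+G(d,p). What does each of them do to the barrier of this saddle point, and how high does the barrier stand at each level? What reaction energy goes with each? Unless something else is named, barriers are counted from the separated molecules and given in electronic energy, in the gas phase, at B3LYP-D3(BJ)/def2-SVP.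

The shifts are taken with one functional and its two basis sets, then with the remaining level. On the same structures, going from B3LYP-D3(BJ)/def2-SVP to M06-2X/6-31G(d)//B3LYP-D3(BJ)/def2-SVP, in electronic energy in the gas phase, raises the barrier, counted from the separated molecules, by 3.7 kcal/mol. With the second basis set of that functional, going from B3LYP-D3(BJ)/def2-SVP to M06-2X/def2-TZVP//B3LYP-D3(BJ)/def2-SVP, in electronic energy in the gas phase, raises the barrier, counted from the separated molecules, by 8.0 kcal/mol. The remaining level closes the series: going from B3LYP-D3(BJ)/def2-SVP to ωB97X-D/6-311+G(d,p)//B3LYP-D3(BJ)/def2-SVP, in electronic energy in the gas phase, raises the barrier, counted from the separated molecules, by 8.3 kcal/mol.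

The barriers themselves stand in the same order of levels. In the calculation, one set of structures, the saddle point and the minima on both sides as optimised at B3LYP-D3(BJ)/def2-SVP, gives a barrier in electronic energy above the separated molecules in the gas phase of 7.6 kcal/mol at B3LYP-D3(BJ)/def2-SVP, 11.3 kcal/mol at M06-2X/6-31G(d), 15.6 kcal/mol at M06-2X/def2-TZVP and 15.9 kcal/mol at ωB97X-D/6-311+G(d,p).

The reaction energies compare the two separated reactants with the relaxed ring. The geometries' own level assigns the step a reaction energy of -33.7 kcal/mol at B3LYP-D3(BJ)/def2-SVP in the gas phase, in electronic energy, between the separate, relaxed molecules of the two sides. The first single point has a reaction energy of -39.9 kcal/mol at M06-2X/6-31G(d)//B3LYP-D3(BJ)/def2-SVP in the gas phase, in electronic energy, between the separate, relaxed molecules of the two sides. The second has a reaction energy of -32.6 kcal/mol at M06-2X/def2-TZVP//B3LYP-D3(BJ)/def2-SVP in the gas phase, in electronic energy, between the separate, relaxed molecules of the two sides. The third ends the series with a reaction energy of -31.4 kcal/mol at ωB97X-D/6-311+G(d,p)//B3LYP-D3(BJ)/def2-SVP in the gas phase, in electronic energy, between the separate, relaxed molecules of the two sides.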